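`Br/[CH:3]=[CH:8]/[CH:7]=[CH2:9].CN(C)C(=O)C[CH:4]=[O:5]`

Let us start with what is on the board. On the four-carbon chain, bromine sits on C3, at one end, and the other end, C9, is a plain methylene end. In the second molecule, C4 is the aldehyde carbon, doubly bonded to O5, and a methylene links it to the dimethylamide group. Here is the step as drawn: `Br/[CH:3]=[CH:8]/[CH:7]=[CH2:9].CN(C)C(=O)C[CH:4]=[O:5]>>CN(C)C(=O)C[C@@H:4]1[CH2:9][CH:7]=[CH:8][C@@H:3](Br)[O:5]1`.

As drawn, from left to right, this step is a hetero-Diels-Alder reaction of a diene with a heterodienophile.

We read the changes off the drawing. Two bonds form, C9-C4 and C3-O5. C4-O5 drops to a single bond, C7-C8 rises to a double bond, and C9-C7 and C8-C3 each drop to a single bond. The product is a ring of six atoms, with bromine on C3 and the amide arm on C4.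

The saddle point and the minima on both sides were optimised at B3LYP-D3(BJ)/def2-SVP. This saddle point is exo, and in it the reacting atoms form a ring of six atoms. How high does it stand? And what do other levels give on those same structures?

We need energies now, and energies are given in electronic energy at B3LYP-D3(BJ)/def2-SVP in the gas phase and a barrier is counted from the separated molecules, unless something else is named. The calculation arrives at a barrier of 20.6 kcal/mol above the separated molecules, in electronic energy at B3LYP-D3(BJ)/def2-SVP in the gas phase.

We hold the structures fixed and do a single point with the dispersion term switched off, which gives a barrier of 28.4 kcal/mol above the separated molecules, in electronic energy at B3LYP/def2-SVP//B3LYP-D3(BJ)/def2-SVP in the gas phase. Then we turn the term back on and take the other basis set, again as a single point, and we find a barrier of 24.1 kcal/mol above the separated molecules, in electronic energy at B3LYP-D3(BJ)/def2-TZVP//B3LYP-D3(BJ)/def2-SVP in the gas phase.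

Now the two ends of the step. We start from a reaction energy of -35.2 kcal/mol between the separate, relaxed molecules of the two sides, in electronic energy at B3LYP-D3(BJ)/def2-SVP in the gas phase. The single point with the dispersion term switched off has a reaction energy of -28.3 kcal/mol between the separate, relaxed molecules of the two sides, in electronic energy at B3LYP/def2-SVP//B3LYP-D3(BJ)/def2-SVP in the gas phase. The other basis set has a reaction energy of -28.4 kcal/mol between the separate, relaxed molecules of the two sides, in electronic energy at B3LYP-D3(BJ)/def2-TZVP//B3LYP-D3(BJ)/def2-SVP in the gas phase.

Back to the barrier, and to the shifts against the level of the geometry, in the same order. At B3LYP-D3(BJ)/def2-SVP, in electronic energy, the D3(BJ) dispersion term lowers the barrier, counted from the separated molecules, by 7.8 kcal/mol. And for the other basis set, with B3LYP-D3(BJ)/def2-SVP as the reference, B3LYP-D3(BJ)/def2-TZVP//B3LYP-D3(BJ)/def2-SVP gives a barrier, counted from the separated molecules, that is 3.5 kcal/mol higher, in electronic energy in the gas phase.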